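`C=C[N:4]=[N+:1]=[N-:3].Fc1ccccc1[C:7]#[CH:6]>>C=C[n:4]1[n:1][n:3][c:7](-c2ccccc2F)[cH:6]1`

`COC[N:4]=[N+:1]=[N-:3].Fc1ccccc1[C:7]#[CH:6]>>COC[n:4]1[n:1][n:3][c:7](-c2ccccc2F)[cH:6]1`

Taken from left to right as drawn, the one reaction is a 1,3-dipolar cycloaddition of an azide to an alkyne and so is the other.

The single change between the two: the vinyl member carries a vinyl group on N4, and the methoxymethyl member carries a methoxymethyl group on N4.

Left-hand side of each: two separate molecules. One is the organic azide, a chain of three nitrogens, N4, N1 and N3, with the group on N4, a formal plus on N1 and a formal minus on N3. The other is the terminal alkyne, the same in both members, with a hydrogen on C6 and a fluorophenyl ring on C7.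

Right-hand side of each: one molecule, built on a five-membered ring of three nitrogens and two carbons. Its ring atoms, in sequence, are N4, N1, N3, C7 and C6.

New on the right, for both members: N4-C6 and N3-C7, two bonds that the left-hand side lacks, and they close the ring. Nothing breaks outright; atoms joined on the left stay joined on the right. What is gone is the triple bond C6-C7 and the double bond N4-N1, both drawn as ring bonds on the right, and the two formal charges with them.

Note for later: the changed group sits directly on an atom whose bonds change. On the left it is on N4 at the end of the azide chain; on the right it is on N4 as a ring nitrogen, the atom that carries the new bond N4-C6.

Two reaction energies within 1.0 kcal/mol of each other are too close to call; otherwise the more negative one is named as the lower; neither the level nor the medium changes: each number is a reaction energy at B3LYP-D3(BJ)/def2-SVP in the gas phase; the four numbers rest on the structures optimised at B3LYP-D3(BJ)/def2-SVP, on which the harmonic frequencies are computed at the same level; for both members the reaction energy is taken between the separate, relaxed molecules of the two sides, right-hand side less left-hand side; the conditions behind a free energy are an ideal gas at 1 atm for each molecule, and 298.15 K; two molecules end as one in both reactions: translation and rotation are given up for vibration, a loss of entropy that the free energy counts and the electronic energy does not.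

In electronic energy, -75.2 kcal/mol is computed as the reaction energy of the vinyl member, -77.5 kcal/mol as that of the methoxymethyl member; the methoxymethyl member's reaction energy is the lower of the two, by 2.3 kcal/mol.

In free energy the reaction energy of the vinyl member is -57.0 kcal/mol and that of the methoxymethyl member -59.2 kcal/mol: a difference of 2.2 kcal/mol, and the methoxymethyl member lies lower.

Run the methoxymethyl member's reaction forwards and the vinyl member's backwards, on paper: the energy of that exchange is the methoxymethyl member's reaction energy less the vinyl member's.

From electronic energy to free energy, +18.2 kcal/mol is the shift of the vinyl member's reaction energy and +18.3 kcal/mol that of the methoxymethyl member's; the difference was -2.3 kcal/mol and becomes -2.2 kcal/mol: a change of 0.1 kcal/mol.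

For 420 pairs from 327 reactions of the class, the median shift of a reaction energy is 18.2 kcal/mol in size, the median change of a difference 0.4 kcal/mol; eight in ten differences change by 0.8 kcal/mol or less; ranking is possible in electronic energy for 264 pairs: in free energy the ranking comes out the same in 225, opposite in none, too close to call in 39; this pair is part of that count.

Given a further pair from this class, the difference in free energy can be put equal to the one in electronic energy, a rule that is off by 0.8 kcal/mol or less eight times out of ten; in 225 of the 264 ranked pairs the lower member stays the same; one reaction energy alone shifts by 18.2 kcal/mol in the median, at least double the 0.4 kcal/mol of a difference; the 0.8 kcal/mol reflects how the differences scatter, not how accurate the harmonic treatment is.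

In this pair the difference changes by 0.1 kcal/mol, within the rule's 0.8 kcal/mol; the methoxymethyl member stays the lower member, in electronic energy and in free energy.

How often such an estimate holds was counted on some computed cases of the class; for further cases it may hold less often.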